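Which bonds have to change in `[BH3-:3][NH3+:4].CC(=O)OCC/[CH:2]=[N:5]/C>>[BH2:3][NH2:4].CC(=O)OCC[CH2:2][NH:5]C`, and how high is the barrier of that step?

As drawn, from left to right, this step is a transfer of two hydrogens from an amine borane to an imine. Two bonds form, H4-N5 and H3-C2, and two break, H4-N4 and B3-H3. Start with the amine borane, `[BH3-:3][NH3+:4]`. B3 and N4 are joined; B3 carries three hydrogens and a formal negative charge, and N4 carries three hydrogens and a formal positive charge. H3 is one of the hydrogens on B3, and H4 is one of those on N4. In the imine, `C/[N:5]=[CH:2]/CCOC(C)=O`, C2 is double-bonded to N5. C2 carries one hydrogen and a chain of two methylene groups that ends at the oxygen of an ester group, and N5 carries a methyl group. C2-N5 drops to a single bond. In the new amine, `C[NH:5][CH2:2]CCOC(C)=O`, C2 bears two hydrogens and N5 bears the former H4 beside its methyl group. B3 and N4, each with two hydrogens, now form the neutral molecule `BN`.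

One level throughout, B3LYP-D3(BJ)/def2-SVP, gas phase, geometries and harmonic frequencies included; in this class two molecules meet at the saddle point; each barrier is taken from the separated molecules. The zero-point energy is the vibrational energy left at absolute zero; the saddle point's share less the starting point's is added to the electronic barrier. In electronic energy the barrier is 3.1 kcal/mol, with zero-point energy 2.0 kcal/mol: this step's correction comes to -1.1 kcal/mol. The class is counted over 78 steps: their median correction is -1.3 kcal/mol, and four in five of them fall between -1.9 kcal/mol and -0.8 kcal/mol; the step told here lies inside that range. With only the electronic barrier of a further step in hand: take off 1.3 kcal/mol, keep 0.6 kcal/mol as margin; at least four of five counted steps lay inside. Here: 1.8 kcal/mol with the median correction, 2.0 kcal/mol by the calculation: 0.2 kcal/mol apart, inside the margin. This step's electronic barrier is better taken from ωB97M-V/def2-TZVP, which on the same geometries gives 11.3 kcal/mol.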